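Start with the ring of atoms in which the bonds change, and take it from the reaction as drawn: `C[N:8]=[N+:3]=[N-:9].CC(C)[C:5]1=[CH:1]CCC1>>CC(C)[C@@:5]12CCC[C@@H:1]1[N:9]=[N:3][N:8]2C`. The azide `C[N:8]=[N+:3]=[N-:9]` brings three nitrogens in a row, N8, N3 and N9, with the methyl group on N8. The alkene `CC(C)[C:5]1=[CH:1]CCC1` brings C1 and C5, the two carbons of its double bond; C5 carries the isopropyl group and C1 carries a hydrogen. At the saddle point these five atoms form a ring. The step drawn here, read from left to right, is a 1,3-dipolar cycloaddition of an azide to an alkene.

Reading the drawing as a chemist plans a synthesis, two bonds form: N8-C5 and N9-C1. The nitrogen with the methyl group goes to the carbon with the isopropyl group, and the end nitrogen goes to the carbon with the hydrogen. C5-C1 drops to a single bond, and N8-N3 drops to a single bond as well. The product is one molecule that keeps the old carbon ring and has N9 and N3 joined by a double bond.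

Two questions are open. How high is the barrier on the way to that ring? And how far does the number differ from one level of theory to another? The saddle point and the minima on both sides were optimised at B3LYP-D3(BJ)/def2-SVP in the gas phase, and every other level is a single point on those structures. Here the level is B3LYP-D3(BJ)/def2-SVP in the gas phase, energies are told in electronic energy and a barrier is measured from the separated molecules, save where something else is named.

Take the shifts next, beginning with the level that keeps the functional and changes the basis set. Going from B3LYP-D3(BJ)/def2-SVP to B3LYP-D3(BJ)/6-31G(d)//B3LYP-D3(BJ)/def2-SVP, in electronic energy in the gas phase, moves the barrier, counted from the separated molecules, by 0.8 kcal/mol: the two values count as about the same. The remaining two levels change both functional and basis set. Going from B3LYP-D3(BJ)/def2-SVP to ωB97M-V/def2-TZVP//B3LYP-D3(BJ)/def2-SVP, in electronic energy in the gas phase, raises the barrier, counted from the separated molecules, by 6.4 kcal/mol. The third shift belongs to the last level on the list. Going from B3LYP-D3(BJ)/def2-SVP to ωB97X-D/6-311+G(d,p)//B3LYP-D3(BJ)/def2-SVP, in electronic energy in the gas phase, raises the barrier, counted from the separated molecules, by 5.2 kcal/mol.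

Now the barriers themselves, in the same sequence. Where the structures were optimised, the step has a barrier that comes to 11.9 kcal/mol above the separated molecules, in electronic energy at B3LYP-D3(BJ)/def2-SVP in the gas phase. The next level gives the step a barrier that comes to 11.1 kcal/mol above the separated molecules, in electronic energy at B3LYP-D3(BJ)/6-31G(d)//B3LYP-D3(BJ)/def2-SVP in the gas phase. With the first of the other functionals, the calculation arrives at a barrier that comes to 18.3 kcal/mol above the separated molecules, in electronic energy at ωB97M-V/def2-TZVP//B3LYP-D3(BJ)/def2-SVP in the gas phase. The remaining level leaves the step with a barrier that comes to 17.1 kcal/mol above the separated molecules, in electronic energy at ωB97X-D/6-311+G(d,p)//B3LYP-D3(BJ)/def2-SVP in the gas phase.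

What about the product side, set against the two starting molecules? The step comes out with a -31.0 kcal/mol reaction energy between the separate, relaxed molecules of the two sides, in electronic energy at B3LYP-D3(BJ)/def2-SVP in the gas phase. The next level brings a -31.7 kcal/mol reaction energy between the separate, relaxed molecules of the two sides, in electronic energy at B3LYP-D3(BJ)/6-31G(d)//B3LYP-D3(BJ)/def2-SVP in the gas phase. Then stands a -33.6 kcal/mol reaction energy between the separate, relaxed molecules of the two sides, in electronic energy at ωB97M-V/def2-TZVP//B3LYP-D3(BJ)/def2-SVP in the gas phase. The list closes with a -35.2 kcal/mol reaction energy between the separate, relaxed molecules of the two sides, in electronic energy at ωB97X-D/6-311+G(d,p)//B3LYP-D3(BJ)/def2-SVP in the gas phase.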